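At the reactant end of the path the five-membered ring of `COC(=O)[C:6]1=[C:4](c2cccc([N+](=O)[O-])c2)[O:10][C:1](=[O:3])[C:8]1=[O:5]` is closed. Its members, read round the ring, are C6, C4, O10, C1 and C8. C1 carries O3 as a carbonyl oxygen and C8 carries O5 in the same way, so the two carbonyl carbons are neighbours in the ring. O10 is the one ring oxygen, and it joins C1 to C4. C4 bears the nitrophenyl group, C6 bears the methyl ester group, and a double bond joins C4 to C6. The step as drawn is `COC(=O)[C:6]1=[C:4](c2cccc([N+](=O)[O-])c2)[O:10][C:1](=[O:3])[C:8]1=[O:5]>>COC(=O)[C:6]([C:4](c1cccc([N+](=O)[O-])c1)=[O:10])=[C:8]=[O:5].[C-:1]#[O+:3]`. As drawn, from left to right, this step is a loss of carbon monoxide from a furan-2,3-dione to an alpha-oxoketene.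

Two bonds break: O10-C1 and C1-C8. C1 has no other tie to the ring, so it departs with O3 as carbon monoxide, `[C-]#[O+]`. What stays behind is an open chain, `COC(=O)[C:6](=[C:8]=[O:5])[C:4](=[O:10])c1cccc([N+](=O)[O-])c1`. In it, O10-C4 rises to a double bond and C8-C6 rises to a double bond, while C6-C4 drops to a single bond; in the departing carbon monoxide, C1-O3 rises to a triple bond. C4 now holds the ketone oxygen O10 beside its nitrophenyl group, and C8 and O5 form the ketene end on C6, which keeps the ester group. The drawing leaves open in what order the two breaking bonds give way, where along the path the transition state stands and how high it lies.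

The bond orders are of Wiberg's kind, in the IAO basis. Barriers are counted from the minimum at the reactant end of the path; unless something else is named they are given in electronic energy, in the gas phase, at B3LYP-D3(BJ)/def2-SVP.

The atom to watch is C1, with O10-C1 and C1-C8 on either side of it. In the calculation, 25% into the stretch of the path in which the bonds change, the electronic energy at B3LYP-D3(BJ)/def2-SVP in the gas phase stands at 22.2 kcal/mol above the minimum at the reactant end of the path; O10-C1 is 1.82 Å long (bond order 0.48), C1-C8 is 1.76 Å long (0.69).

Do O10-C1 and C1-C8 give way together or one after the other? Along the path C1-C8 lags behind O10-C1. On the computed path, O10-C1 reaches half of its change at 25% of the stretch of the path in which the bonds change, and C1-C8 reaches half of its change at 43% of that stretch.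

Where does the transition state lie? The transition state lies at 48% of that stretch. Judged by how far the bond changes have come, the transition state is late. At the transition state, C1-C8 is less advanced than O10-C1. The path runs in one stage.

How high does the saddle point stand? The calculation gives a 28.7 kcal/mol barrier in electronic energy above the minimum at the reactant end of the path at B3LYP-D3(BJ)/def2-SVP in the gas phase. Beside it stands a 25.8 kcal/mol barrier in electronic energy above the minimum at the reactant end of the path at ωB97M-V/def2-TZVP//B3LYP-D3(BJ)/def2-SVP in the gas phase.

The pair to read once more is O10-C1 and C1-C8. 100% into the stretch of the path in which the bonds change, the electronic energy at B3LYP-D3(BJ)/def2-SVP in the gas phase stands at 22.4 kcal/mol above the minimum at the reactant end of the path; O10-C1 is 2.50 Å long (bond order 0.06), C1-C8 is 2.71 Å long (0.04). The point at 100% of that stretch is not the path's end: its energy stands 6.2 kcal/mol above the minimum at the product end of the path. For the step as drawn, the calculation finds a 16.2 kcal/mol reaction energy in electronic energy between the minima at the two ends of the path at B3LYP-D3(BJ)/def2-SVP in the gas phase. B3LYP-D3(BJ)/def2-SVP puts this step's reaction energy too high: on the same geometries ωB97M-V/def2-TZVP gives +7.3 kcal/mol.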